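`[H]/[N:9]=[C:3](\[CH:8]=[C:2](N)N)[NH:7]N`

Two amino groups sit on C2, C8 bears one hydrogen and links C2 to C3, and C3 carries the imine nitrogen N9 and the hydrazino nitrogen N7: `[H]/[N:9]=[C:3](\[CH:8]=[C:2](N)N)[NH:7]N>>N[C:2](N)([CH:8]=[C:3]=[NH:9])[NH:7]N`. The bonds that change in this step: a carbon-nitrogen bond forms, a carbon-nitrogen bond breaks, a carbon-carbon single bond becomes a double bond and a carbon-carbon double bond becomes a single bond; the members of its class, steps that start from one molecule, drawn from two public data sets and recomputed here, share this pattern. The sorting looks at the changing bonds and at which of them share an atom, at nothing beyond in the molecule; the members hold up to 9 non-hydrogen atoms.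

What is the reactant? It is one open-chain molecule with two double bonds, C2-C8 at one end of the carbon chain and C3-N9 at the other. N9 bears one hydrogen. N7 bears one hydrogen and a terminal amino group, and of the chain carbons it is bonded to C3 alone.

Which bonds change? N7-C2 forms, a new bond from the hydrazino nitrogen to the carbon with the two amino groups. N7-C3 breaks. C2-C8 drops to a single bond, and C3-C8 rises to a double bond.

What ring belongs to the step? At the saddle point, N7, C2, C8 and C3 make a ring of four atoms, and N9 lies outside it.

What is new in the product? In `[NH:9]=[C:3]=[CH:8][C:2](N)(N)[NH:7]N`, C2 bears four single bonds, to C8, to N7 and to the two amino groups. C3 bears C8 and N9 alone, with a double bond to each.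

Both barriers count from the minimum at the reactant end of the path, at B3LYP-D3(BJ)/def2-SVP in the gas phase, with geometries and harmonic frequencies of that level; in this class one molecule passes through the saddle point. No vibration is ever at rest; what all of them keep at absolute zero is the zero-point energy, and its change enters the barrier. In electronic energy the barrier is 54.0 kcal/mol, with zero-point energy 51.1 kcal/mol: this step's correction comes to -2.9 kcal/mol. The class is counted over 165 steps: their median correction is -1.8 kcal/mol, and four in five of them fall between -2.9 kcal/mol and -1.1 kcal/mol; the step told here lies at the lower end of that range. With only the electronic barrier of a further step in hand: take off 1.8 kcal/mol, keep 1.1 kcal/mol as margin; at least four of five counted steps lay inside. Here: 52.2 kcal/mol with the median correction, 51.1 kcal/mol by the calculation: 1.1 kcal/mol apart, inside the margin.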